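I start from the ring of reacting atoms in `C/[CH:5]=[CH:2]/[CH:3]=[CH:1]/C#N.CC(=O)[C:4]#[CH:7]>>CC(=O)[C:4]1=[CH:7][C@H:5](C)[CH:2]=[CH:3][C@@H:1]1C#N`. At the saddle point that ring holds six atoms: C5, C2, C3, C1, C4 and C7. Now I read the drawing. On the left, C5, C2, C3 and C1 lie in one chain in `C/[CH:5]=[CH:2]/[CH:3]=[CH:1]/C#N`, and C4 and C7 are the two alkyne carbons of `[CH:7]#[C:4]C(C)=O`. C5 carries the methyl group. C1 carries the cyano group. C4 carries the acetyl group, and C7 carries a hydrogen. Two bonds form: C5-C7 and C1-C4. C2-C3 rises to a double bond. C5-C2 drops to a single bond, and C3-C1 drops to a single bond. C7-C4 is drawn triple on the left and double on the right. That is my list of bonds, and I move on.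

As drawn, from left to right, this step is a Diels-Alder reaction with an alkyne as the dienophile. Turning an acyl group about its bond to the alkyne carbon can give more than one saddle point, and only one of them is given here, so its barrier is not shown to be the lowest; in a check of twelve reactions of ester and ketone alkynes (b3lyp-d3bj with def2-svp, three starts each, one group turned) two or three were found, the next about as high as the lowest on ten.

Now the energies. I have three questions. How high is the barrier at the level of the geometry? What is the reaction energy there? What do other levels make of the same structures?

The saddle point and the minima on both sides were optimised at B3LYP-D3(BJ)/def2-SVP. Every other level here is a single point on those structures. Here the level is B3LYP-D3(BJ)/def2-SVP in the gas phase, energies are told in electronic energy and a barrier is measured from the separated molecules, save where something else is named.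

I begin at the geometry's own level. The calculation finds a 12.8 kcal/mol barrier above the separated molecules, in electronic energy at B3LYP-D3(BJ)/def2-SVP in the gas phase. For the step from reactants to product, I write down a -61.3 kcal/mol reaction energy between the separate, relaxed molecules of the two sides, in electronic energy at B3LYP-D3(BJ)/def2-SVP in the gas phase.

Next I keep the basis set and change the functional. This single point gives a 17.4 kcal/mol barrier above the separated molecules, in electronic energy at ωB97X-D/def2-SVP//B3LYP-D3(BJ)/def2-SVP in the gas phase. The two sides of the step stand at a -68.1 kcal/mol reaction energy between the separate, relaxed molecules of the two sides, in electronic energy at ωB97X-D/def2-SVP//B3LYP-D3(BJ)/def2-SVP in the gas phase. Set against B3LYP-D3(BJ)/def2-SVP, ωB97X-D/def2-SVP//B3LYP-D3(BJ)/def2-SVP raises the barrier, counted from the separated molecules, by 4.6 kcal/mol; both barriers are in electronic energy in the gas phase.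

Now I change the functional and the basis set at once. The same saddle point carries a 19.4 kcal/mol barrier above the separated molecules, in electronic energy at ωB97M-V/def2-TZVP//B3LYP-D3(BJ)/def2-SVP in the gas phase. The step as a whole comes to a -61.5 kcal/mol reaction energy between the separate, relaxed molecules of the two sides, in electronic energy at ωB97M-V/def2-TZVP//B3LYP-D3(BJ)/def2-SVP in the gas phase. Set against B3LYP-D3(BJ)/def2-SVP, ωB97M-V/def2-TZVP//B3LYP-D3(BJ)/def2-SVP raises the barrier, counted from the separated molecules, by 6.6 kcal/mol; both barriers are in electronic energy in the gas phase.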